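`CC(C)(C)/[CH:2]=[CH:9]/[CH2:4][SiH:6](C)C>>CC(C)(C)[C@H:2]([SiH:6](C)C)[CH:9]=[CH2:4]`

`C/[CH:2]=[CH:9]/[CH2:4][SiH:6](C)C>>C[C@@H:2]([CH:9]=[CH2:4])[SiH:6](C)C`

Read from left to right, both reactions drawn here are of one class: each is a 1,3-silyl shift of an allylsilane.

One swap separates the two drawings: the tert-butyl member has a tert-butyl group on C2, and the methyl member has a methyl group on that same carbon. Everything else is shared. Each reactant is an open-chain allylsilane. Its dimethylsilyl group, with Si6 holding one hydrogen and two methyl groups, is bonded to the methylene carbon C4. C4 is bonded to C9, and C9 is double-bonded to C2, so these three carbons make up the allyl unit. In both members, Si6-C2 forms and Si6-C4 breaks. C4-C9 rises to a double bond and C9-C2 drops to a single bond. The changed group stands directly on a reacting atom: C2 is the carbon that gains the silicon, and it keeps its one hydrogen and its group. C9 is the neighbouring atom, and C4 is two bonds away from C2. In each product, C2 holds four different substituents: hydrogen, the dimethylsilyl group, the tert-butyl or methyl group, and a terminal vinyl group made of C9 and C4. That makes C2 a stereocentre, drawn with one configuration in each product.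

One set of geometries, from B3LYP-D3(BJ)/def2-SVP, serves both kinds of energy, and the harmonic frequencies come from there too; at 1.0 kcal/mol or less a gap counts as too close to call; every barrier below is computed at B3LYP-D3(BJ)/def2-SVP in the gas phase; the two barriers have the same kind of zero: the reactant at its lowest located minimum; 298.15 K and 1 atm, ideal gas, are the conditions of the free energies.

The tert-butyl member comes to a barrier of 52.1 kcal/mol in electronic energy, the methyl member to one of 51.4 kcal/mol: 0.7 kcal/mol apart, and so too close to call.

The tert-butyl member's barrier stands at 52.7 kcal/mol and the methyl member's at 51.4 kcal/mol in free energy: the two lie 1.3 kcal/mol apart, and the methyl member has the lower barrier.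

With the change of the kind of energy the tert-butyl member's barrier moves by +0.6 kcal/mol and the methyl member's by 0.0 kcal/mol; the gap between the two, counted as the methyl member's barrier less the tert-butyl member's, changes from -0.7 kcal/mol to -1.3 kcal/mol, by 0.6 kcal/mol.

Across 245 counted pairs of 186 reactions in this class, the same change of the kind of energy moves a barrier by 0.4 kcal/mol in the median and a pair's gap by 0.3 kcal/mol, sizes without sign; eight of ten gaps move by 0.6 kcal/mol or less; of the 158 pairs whose gap is called in electronic energy, the order in free energy is the same in 145, the reverse in none and too close to call in 13; this pair is among those counted.

When a further pair of the class is taken up, the gap in electronic energy carries over to free energy as it is, within 0.6 kcal/mol in eight cases of ten; a barrier by itself moves by 0.4 kcal/mol in the median, more than a gap (0.3 kcal/mol) but less than twice as far; none of these numbers says how accurate the harmonic treatment is.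

The gap of this pair moves by 0.6 kcal/mol, which lies within the 0.6 kcal/mol that covers eight cases of ten; and an order that cannot be called in electronic energy is called in free energy: the lower barrier is the methyl member's.

How often such an estimate holds was counted on some computed cases of the class; for further cases it may hold less often.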